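Question: when `C=C(N)N[CH:5]=O` adds its formyl carbon-hydrogen bond to the double bond of `[CH2:3]=[C:6](C)C` to give `C=C(N)NC(=O)C(C)(C)C`, how high is the barrier, and what does the transition state look like?

The forecaster thought at once of a ring of four reacting atoms as a poor arrangement for handing a hydrogen from one carbon to another. It reasoned that the orbital overlap in such a ring would be bad and that the barrier should therefore be high. The forecaster argued that three things should ease the climb somewhat. These were a formyl carbon-hydrogen bond it judged to be rather weak, some radical character expected at the carbon that bears two methyl groups, and an amide nitrogen expected to support a partly formed acyl fragment. Against this, the forecaster reasoned that the carbonyl carbon would have to approach a carbon with no hydrogen left on it, and that this should add to the barrier and keep the new carbon-carbon contact long. For the hydrogen, the forecaster pictured a position roughly in the middle between its two carbons, so that the new carbon-hydrogen contact would be stretched beyond a normal bond. With a high barrier, a product expected to lie below the reactants, and some progress expected in every changing bond but completion in none, the forecaster judged that the transition state would be central.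

The drawn structures say this much. C5 is the formyl carbon and carries H5 in the reactant. C6 is the alkene carbon with two methyl groups, and C3 is its methylene neighbour. C6-C5 forms, C3-H5 forms, and C5-H5 breaks. C6-C3 drops to a single bond. The reacting atoms C3, C6, C5 and H5 make a ring of four atoms at the transition state.

The RGD1 data set reports no path followed from this saddle point at a DFT level; it assigned the saddle point to this reaction with a trained classifier. The saddle point and the energies are the set's: electronic energies at B3LYP-D3/TZVP in the gas phase, each side as the set optimised it, each molecule on its own. Ours, at B3LYP-D3(BJ)/def2-SVP on the set's geometries, are the bond orders (Wiberg, IAO basis) and the IAO charges.

Take the hydrogen contact to the methylene carbon. The optimised saddle point has a C3-H5 distance of 1.53 Å at the transition state, and the forecast of 1.55 Å for C3-H5 was 0.02 Å too long, which counts as a hit. The bond that H5 gives up appears with a C5-H5 distance of 1.24 Å. Between the two carbons the geometry shows a C6-C5 distance of 1.87 Å. On this carbon-carbon distance: the forecast of 2.25 Å for C6-C5 was 0.38 Å too long.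

The bond orders tell how much of each change is in place at the saddle point. For the hydrogen, C3-H5 has made 29% of its change in bond order, and C5-H5 has made 36% of its change in bond order. For the carbon pair, C6-C5 has made 58% of its change in bond order. The bond order of C6-C5 at the transition state, 0.54, is larger than that of C3-H5, 0.28. The former double bond is found with a bond order of 1.18 for C6-C3 at the transition state. On average the three forming and breaking bonds stand at 41% of their change in bond order. As to where the saddle point stands between the two sides, the blind forecast that the transition state would be central holds: the transition state is central.

Now the energies. The product side comes with a reaction energy that comes to -24.8 kcal/mol. For the back reaction there is a reverse barrier of 101.0 kcal/mol above the product. In the forward direction the calculation gives a barrier above the separate reactants that comes to 76.2 kcal/mol. The blind forecast of 45.0 kcal/mol for the barrier was 31.2 kcal/mol too low.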